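`COc1cccc(/[N:8]=[CH:3]/[O:7][c:4]2ccccc2)c1`

Look first at what sits on the reacting atoms. In every member N8 carries an aryl ring, C3 carries a single hydrogen, and O7 carries a plain phenyl ring through its carbon C4. The labelled reaction of the 3-methoxyphenyl member is `COc1cccc(/[N:8]=[CH:3]/[O:7][c:4]2ccccc2)c1>>COc1cccc([N:8]([CH:3]=[O:7])[c:4]2ccccc2)c1`. What has to happen is plain from the drawing: the phenyl ring moves from oxygen to nitrogen. C4-N8 forms and C4-O7 breaks, while O7-C3 rises to a double bond and C3-N8 drops to a single bond.

What differs from member to member? Only the ring on N8. In the 3-methoxyphenyl, 3-nitrophenyl and 3-chlorophenyl members a methoxy group, a nitro group or a chlorine stands meta to the ring carbon bonded to N8. In the 4-cyanophenyl member, `N#Cc1ccc(/[N:8]=[CH:3]/[O:7][c:4]2ccccc2)cc1`, a cyano group stands para to that carbon. That gives two groups as drawn: three meta members and one para member. None of these substituents is bonded to N8, C3, O7 or C4.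

What should a change on that ring do to the barrier? The forecaster reasoned that N8 would attack C4 with its lone pair. The forecaster argued that any group draining electron density from N8 would make that attack harder and raise the barrier. A meta methoxy group should be nearly neutral. A meta chlorine should act as a moderate inductive acceptor. A meta nitro group should be a strong acceptor acting through induction and field effects alone. The forecaster thought that a para cyano group would be conjugated directly with the lone pair needed for the new bond. It reasoned that this withdrawal would be felt strongly in the transition state. The forecaster judged that the barriers would rise from the 3-methoxyphenyl member through the 3-chlorophenyl member and the 3-nitrophenyl member to the 4-cyanophenyl member.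

How high are the four barriers? The level is ωB97M-V/def2-TZVP//B3LYP-D3(BJ)/def2-SVP in the gas phase and the energies are given in electronic energy, unless something else is named; a barrier is counted from the reactant at its lowest located minimum. The blind forecast that the barriers would rise in the order the 3-methoxyphenyl member, the 3-chlorophenyl member, the 3-nitrophenyl member and the 4-cyanophenyl member holds as far as the calculation tells them apart: in rising order of the barrier in electronic energy above the reactant at its lowest located minimum at ωB97M-V/def2-TZVP//B3LYP-D3(BJ)/def2-SVP in the gas phase: the 3-methoxyphenyl member, 44.4 kcal/mol, and the 3-chlorophenyl member, 45.4 kcal/mol, about the same; the 3-nitrophenyl member, 46.9 kcal/mol, and the 4-cyanophenyl member, 46.9 kcal/mol, about the same. How much room lies between them? The calculation gives a range of 2.5 kcal/mol between the lowest and the highest value of the barrier in electronic energy above the reactant at its lowest located minimum at ωB97M-V/def2-TZVP//B3LYP-D3(BJ)/def2-SVP in the gas phase in the series.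

A barrier height leaves open where the atoms stand at the top of the climb. The two bonds at C4 are the ones to measure. The optimised structures have C4-N8 at 1.90 Å and C4-O7 at 1.78 Å at the transition state of the 3-methoxyphenyl member and C4-N8 at 1.93 Å and C4-O7 at 1.82 Å at the transition state of the 3-nitrophenyl member. Beside them stand C4-N8 at 1.93 Å and C4-O7 at 1.82 Å at the transition state of the 4-cyanophenyl member and C4-N8 at 1.92 Å and C4-O7 at 1.81 Å at the transition state of the 3-chlorophenyl member.

A length needs a yardstick. Bond orders are Wiberg bond orders in the IAO basis, at B3LYP-D3(BJ)/def2-SVP. How far has each of the two bonds come, then? C4-N8 has covered 46% of the way to its product bond order at the transition state of the 3-methoxyphenyl member, and C4-O7 has covered 47% of the way to its product bond order. C4-O7 and C4-N8 are about equally far along at the transition state of the 3-methoxyphenyl member. And the one para case? C4-N8 has covered 45% of the way to its product bond order at the transition state of the 4-cyanophenyl member, and C4-O7 has covered 49% of the way to its product bond order. C4-O7 and C4-N8 are about equally far along at the transition state of the 4-cyanophenyl member. For a check on the other two rings, the two forming and breaking bonds have made 47% of their change in bond order on average at the transition state of the 3-nitrophenyl member, and the two forming and breaking bonds have made 47% of their change in bond order on average at the transition state of the 3-chlorophenyl member.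

How evenly do the two bonds change from ring to ring? The calculation assigns a synchronicity of 0.99 at the transition state of the 3-methoxyphenyl member and a synchronicity of 0.96 at the transition state of the 3-nitrophenyl member. The remaining structures carry a synchronicity of 0.95 at the transition state of the 4-cyanophenyl member and a synchronicity of 0.96 at the transition state of the 3-chlorophenyl member. And where on the path does the saddle point lie? The transition state is central in all four members.

One quantity remains: the reaction energy. Each product as drawn has N8 bearing two aryl rings and a formyl group, as in `COc1cccc(N(C=O)c2ccccc2)c1`. In the calculation, in rising order of the reaction energy in electronic energy between the separate, relaxed molecules of the two sides at ωB97M-V/def2-TZVP//B3LYP-D3(BJ)/def2-SVP in the gas phase: the 3-methoxyphenyl member, -17.8 kcal/mol, and the 3-chlorophenyl member, -17.5 kcal/mol, about the same; the 3-nitrophenyl member, -16.2 kcal/mol, and the 4-cyanophenyl member, -16.0 kcal/mol, about the same. Does the reaction energy go along with the barrier here?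

Among the four members, in every pair that differs in both, the lower barrier in electronic energy above the reactant at its lowest located minimum at ωB97M-V/def2-TZVP//B3LYP-D3(BJ)/def2-SVP in the gas phase goes with the lower reaction energy between the separate, relaxed molecules of the two sides.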